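`C[N-:4][N+:9]#[C:5]c1cccc(C#N)c1.FC(F)(F)[C:7]#[N:6]`

Two bonds have to be made, C5-N6 and N4-C7, in the reaction `C[N-:4][N+:9]#[C:5]c1cccc(C#N)c1.FC(F)(F)[C:7]#[N:6]>>C[n:4]1[n:9][c:5](-c2cccc(C#N)c2)[n:6][c:7]1C(F)(F)F`. As drawn, no bond breaks: the two new bonds close a ring. Both reactants contribute atoms to that ring. As drawn, from left to right, this step is a 1,3-dipolar cycloaddition of a nitrile imine to a cyano group.

In `C[N-:4][N+:9]#[C:5]c1cccc(C#N)c1` the methyl group stands on N4, which carries the formal negative charge, and N9 carries the formal positive charge. N9 is triply bonded to C5, and C5 bears a benzene ring with a cyano group of its own, a group drawn alike on both sides of the arrow. In `[N:6]#[C:7]C(F)(F)F` C7 bears the trifluoromethyl group and is triply bonded to N6. N4 and C5 are the atoms that receive new bonds on one reactant, C7 and N6 on the other. The product `C[n:4]1[n:9][c:5](-c2cccc(C#N)c2)[n:6][c:7]1C(F)(F)F` holds a five-membered ring. Going round it from the methyl-bearing nitrogen, the labels run N4, N9, C5, N6, C7 and close on N4 again. C5-N9 and N6-C7 are drawn as triple bonds in the reactants and stand as ring bonds in the product. C7 keeps the trifluoromethyl group and C5 the benzene ring.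

Unless the sentence names something else, read every energy as electronic energy at B3LYP-D3(BJ)/def2-SVP in the gas phase and every barrier as measured from the complex of the two partners. The bond orders are of Wiberg's kind, in the IAO basis.

The pairs to watch are C5 with N6 and N4 with C7, and for them the calculation finds that at 3% of the stretch of the path in which the bonds change, the electronic energy at B3LYP-D3(BJ)/def2-SVP in the gas phase is 2.8 kcal/mol above the complex of the two partners, with C5-N6 at 2.62 Å (bond order 0.06), N4-C7 at 2.41 Å (0.11). Where does the transition state lie? The transition state lies at 29% of the stretch of the path in which the bonds change. How high does it stand? In the calculation the climb comes out as a 4.6 kcal/mol barrier at B3LYP-D3(BJ)/def2-SVP in the gas phase, in electronic energy, above the complex of the two partners, next to a 5.7 kcal/mol barrier at ωB97M-V/def2-TZVP//B3LYP-D3(BJ)/def2-SVP in the gas phase, in electronic energy, above the complex of the two partners. How far have the bond changes come at the transition state? Judged by how far the bond changes have come at the transition state, 15% on average (under 40% early, over 60% late), the transition state is early; the per cent of the stretch says where it lies on the way, which is another measure. As for the course of the step, along the path the bonds change in one stage.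

Turning again to C5-N6 and N4-C7 in the closing part of the stretch, the calculation has that at 99% of the stretch of the path in which the bonds change, the electronic energy at B3LYP-D3(BJ)/def2-SVP in the gas phase is 64.6 kcal/mol below the complex of the two partners, with C5-N6 at 1.45 Å (bond order 1.21), N4-C7 at 1.40 Å (1.21). The point at 99% of that stretch is not the path's end: its energy stands 22.2 kcal/mol above the minimum at the product end of the path. The path as a whole comes with a reaction energy of -86.8 kcal/mol at B3LYP-D3(BJ)/def2-SVP in the gas phase, in electronic energy, between the minima at the two ends of the path.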